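`N#CC[C:6]#[N+:1][S-:9].C[C:8](c1cccnc1)=[CH2:3]>>C[C@:8]1(c2cccnc2)[S:9][N:1]=[C:6](CC#N)[CH2:3]1`

`[CH:6]#[N+:1][S-:9].C[C:8](c1cccnc1)=[CH2:3]>>C[C@:8]1(c2cccnc2)[S:9][N:1]=[CH:6][CH2:3]1`

As drawn, from left to right, either reaction is a 1,3-dipolar cycloaddition of a nitrile sulfide to an alkene.

One change separates the two structures: the group on C6. In the cyanomethyl member, C6 carries a methylene that bears a cyano group; in the hydrogen member, C6 carries a hydrogen. The rest of the drawing is shared by both members. C6 is itself a reacting atom, one that takes on a new bond, so the varied group sits directly on an atom of the reaction.

In the nitrile sulfide, C6 is triple-bonded to N1 and N1 is singly bonded to S9, with a formal plus charge on N1 and a formal minus charge on S9. The alkene is the same molecule in both members: C3 is a terminal methylene, double-bonded to C8, and C8 carries a methyl group and a pyridine ring, attached at the carbon meta to the ring nitrogen.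

Two bonds form: C6-C3 joins the carbon end of the nitrile sulfide to the methylene, and S9-C8 joins its sulfur end to the substituted alkene carbon. No bond is drawn as breaking. C3-C8 drops to a single bond, and C6-N1, triple in the reactant, is drawn double in the product. N1 and S9 stay bonded, and the drawn product has no formal charges.

Each product holds a five-membered ring with one sulfur, one nitrogen and three carbons. Going round it, the atoms are C8, S9, N1, C6 and C3. C8 is now a ring carbon holding the methyl group and the pyridine ring, and the varied group stays on C6.

Two barriers that lie 1.0 kcal/mol or less apart count as too close to call; both members' barriers are counted from the separated molecules; electronic energy and the gas phase apply to every barrier here; each structure is the one optimised at B3LYP-D3(BJ)/def2-SVP, whatever the level of its energy.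

The barriers at M06-2X/def2-TZVP are 7.0 kcal/mol for the cyanomethyl member and 9.6 kcal/mol for the hydrogen member: the cyanomethyl member has the lower barrier, by 2.6 kcal/mol.

At ωB97M-V/def2-TZVP the barrier is 6.1 kcal/mol for the cyanomethyl member and 9.2 kcal/mol for the hydrogen member; the cyanomethyl member's is the lower by 3.1 kcal/mol.

From M06-2X/def2-TZVP to ωB97M-V/def2-TZVP the cyanomethyl member's barrier moves by -0.9 kcal/mol and the hydrogen member's by -0.4 kcal/mol; with its sign, as the hydrogen member's barrier less the cyanomethyl member's, the gap reads +2.6 kcal/mol and then +3.1 kcal/mol: a move of 0.5 kcal/mol.

Over 1,039 counted pairs, made of 586 reactions of this class, the median size of a barrier's move is 1.3 kcal/mol, that of a gap's move 0.3 kcal/mol; 0.5 kcal/mol or less is the move of eight gaps in ten; where the gap is called at M06-2X/def2-TZVP, in 696 pairs, the order holds at ωB97M-V/def2-TZVP in 641, turns in none and is too close to call in 55; this pair is among those counted.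

With a further pair of the class in view, the gap at ωB97M-V/def2-TZVP is estimated as the gap at M06-2X/def2-TZVP, plus or minus 0.5 kcal/mol in eight cases of ten; a barrier by itself moves by 1.3 kcal/mol in the median, at least twice as far as a gap (0.3 kcal/mol); none of these numbers says how accurate either level is.

For this pair the gap's move is 0.5 kcal/mol: within the 0.5 kcal/mol that covers eight cases of ten; the cyanomethyl member has the lower barrier at M06-2X/def2-TZVP and at ωB97M-V/def2-TZVP alike: the order holds.

How often such an estimate holds was counted on some computed cases of the class; for further cases it may hold less often.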